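What has to happen to the bonds in `C[N:2]1[C:9](=[O:4])[C:6](=O)[CH:7]=[C:3]1C1OCCO1>>C/[N:2]=[C:3](\C1OCCO1)[CH:7]=[C:6]=O.[C-:9]#[O+:4]`, and how high is the barrier for it?

Two bonds have to break, N2-C9 and C9-C6, both at C9, and four others change their order: N2-C3, C9-O4, C6-C7 and C7-C3. As drawn, from left to right, this step is a loss of carbon monoxide from a pyrrole-2,3-dione to an imidoylketene.

Now look at the reactant. It holds a five-membered ring of one nitrogen and four carbons. Going round it, the atoms are N2, C9, C6, C7 and C3, and C3 is bonded to N2 again. N2 is an amide nitrogen: it carries a methyl group and has single bonds to C9 and C3. C9 is a carbonyl carbon, double-bonded to O4, and it is bonded to C6, another carbonyl carbon, whose oxygen bears no label. The ring therefore holds two adjacent carbonyl groups. C7 carries the one hydrogen of the ring and is double-bonded to C3. C3 also carries a dioxolane ring, attached through the carbon that stands between the two oxygens of that ring. This acetal group keeps all its bonds in the step.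

N2-C9 breaks and C9-C6 breaks, which leaves C9 bonded to O4 alone. C9-O4 rises to a triple bond, and these two atoms make up carbon monoxide, `[C-]#[O+]`, drawn with a formal minus charge on carbon and a formal plus charge on oxygen. Among the atoms that remain, N2-C3 rises to a double bond, C7-C3 drops to a single bond, and C6-C7 rises to a double bond. The new organic molecule, `C/[N:2]=[C:3](/[CH:7]=[C:6]=O)C1OCCO1`, holds an imine at N2 and C3 and a ketene at C7 and C6, and the dioxolane is its one ring.

Both barriers count from the reactant at its lowest located minimum, at B3LYP-D3(BJ)/def2-SVP, with geometries and harmonic frequencies of that level, as an ideal gas at 298.15 K and 1 atm; in this class one molecule passes through the saddle point. From electronic to Gibbs free energy a barrier adds three changes: zero-point energy, thermal enthalpy, and entropy times minus the temperature. This reaction's barrier: 44.6 kcal/mol in electronic energy, 39.2 kcal/mol in free energy; the correction is -5.4 kcal/mol. The entropy term alone comes to -2.7 kcal/mol: a single molecule keeps its translation and nearly all its rotation on the way to the saddle point. Four in five of 176 counted reactions of the class show a correction from -5.5 kcal/mol to -4.2 kcal/mol, median -4.8 kcal/mol; here it lies inside that range. For a further reaction of the class: its electronic barrier less 4.8 kcal/mol, margin 0.7 kcal/mol: enough in at least four of five counted reactions. What the median correction gives here, 39.8 kcal/mol, misses the computed 39.2 kcal/mol by 0.6 kcal/mol: inside the margin.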